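Let us put the reaction on the board: `C/[N:2]=[N+:6](\C)[N-:9]c1ccc(Br)cc1.FC(F)(F)[C:1]#[CH:5]>>C[N:2]1[N:6](C)[N:9](c2ccc(Br)cc2)[C:1](C(F)(F)F)=[CH:5]1`. On the left, N2 and N6 each carry a methyl group, and N9 carries the bromophenyl ring. N6 bears the formal positive charge and N9 the formal negative one. On the alkyne, C1 carries the trifluoromethyl group and C5 carries its hydrogen. Two bonds form, N2-C5 and N9-C1, and the product is a ring of five atoms with three nitrogens in a row.

As drawn, from left to right, this step is a 1,3-dipolar cycloaddition of an azimine to an alkyne.

Before any numbers, we can follow the reasoning of a forecaster who saw only these structures. The forecaster reasoned that bending the charged nitrogen chain would raise the barrier. It reasoned that the aryl group beside N9 would raise it further. The forecaster concluded that turning a pi bond and a delocalized dipole into two sigma bonds should release energy. It judged that the new ring should be reasonably stable despite its nitrogen-nitrogen bonds.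

Now we need to agree on how we count. Barriers are counted from the separated molecules; unless something else is named they are given in electronic energy, in the gas phase, at ωB97M-V/def2-TZVP//B3LYP-D3(BJ)/def2-SVP. For our saddle point, the calculation gives a barrier of 12.0 kcal/mol in electronic energy above the separated molecules at ωB97M-V/def2-TZVP//B3LYP-D3(BJ)/def2-SVP in the gas phase. The blind forecast of 21.0 kcal/mol for the barrier in electronic energy above the separated molecules at ωB97M-V/def2-TZVP//B3LYP-D3(BJ)/def2-SVP in the gas phase lies 9.0 kcal/mol over the calculated value.

Now we walk through the kinds of energy, one at a time. Zero-point energy brings us to a barrier of 12.6 kcal/mol in electronic energy with zero-point energy above the separated molecules at ωB97M-V/def2-TZVP//B3LYP-D3(BJ)/def2-SVP in the gas phase. Enthalpy comes next, with a barrier of 12.4 kcal/mol in enthalpy above the separated molecules at ωB97M-V/def2-TZVP//B3LYP-D3(BJ)/def2-SVP in the gas phase. Free energy then gives a barrier of 24.2 kcal/mol in free energy (harmonic, 1 atm) above the separated molecules at ωB97M-V/def2-TZVP//B3LYP-D3(BJ)/def2-SVP in the gas phase.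

The treatment of low modes after Grimme places the entropy of each vibration between that of a harmonic oscillator and that of a free rotor, nearer the rotor the softer the vibration, while zero-point energy and enthalpy stay harmonic. With that treatment we write a barrier of 25.7 kcal/mol in free energy (low modes after Grimme, 1 atm) above the separated molecules at ωB97M-V/def2-TZVP//B3LYP-D3(BJ)/def2-SVP in the gas phase. Next we switch the standard state, which gives a barrier of 22.3 kcal/mol in free energy (harmonic, 1 M) above the separated molecules at ωB97M-V/def2-TZVP//B3LYP-D3(BJ)/def2-SVP in the gas phase. The same switch with the Grimme treatment gives a barrier of 23.8 kcal/mol in free energy (low modes after Grimme, 1 M) above the separated molecules at ωB97M-V/def2-TZVP//B3LYP-D3(BJ)/def2-SVP in the gas phase.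

Now we leave the structures alone and change the method. Keeping the structures of the saddle point and of the minima on both sides as B3LYP-D3(BJ)/def2-SVP gave them, the barrier in electronic energy above the separated molecules in the gas phase is 7.6 kcal/mol at B3LYP-D3(BJ)/def2-SVP, 10.7 kcal/mol at PBE0-D3(BJ)/def2-TZVP, 14.7 kcal/mol at ωB97X-D/def2-TZVP and 12.0 kcal/mol at ωB97M-V/def2-TZVP. On the board, in electronic energy in the gas phase, the change from B3LYP-D3(BJ)/def2-SVP to PBE0-D3(BJ)/def2-TZVP//B3LYP-D3(BJ)/def2-SVP raises the barrier, counted from the separated molecules, by 3.1 kcal/mol. Beside that we note that in electronic energy in the gas phase, the change from B3LYP-D3(BJ)/def2-SVP to ωB97X-D/def2-TZVP//B3LYP-D3(BJ)/def2-SVP raises the barrier, counted from the separated molecules, by 7.1 kcal/mol.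

One last change remains for the barrier. Going from the gas phase to a conductor-like polarizable continuum model of acetonitrile at B3LYP-D3(BJ)/def2-SVP, in electronic energy, raises the barrier, counted from the separated molecules, by 1.3 kcal/mol. Next, going from the gas phase to the SMD (solvation model based on density) continuum model of acetonitrile at B3LYP-D3(BJ)/def2-SVP, in electronic energy, moves the barrier, counted from the separated molecules, by 0.4 kcal/mol, which counts as about the same. Then, going from the gas phase to a conductor-like polarizable continuum model of toluene at B3LYP-D3(BJ)/def2-SVP, in electronic energy, moves the barrier, counted from the separated molecules, by 0.8 kcal/mol, which counts as about the same. Finally, going from the gas phase to the SMD (solvation model based on density) continuum model of toluene at B3LYP-D3(BJ)/def2-SVP, in electronic energy, moves the barrier, counted from the separated molecules, by 0.0 kcal/mol, which counts as about the same.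

Where does the step lead? The path has a reaction energy of -54.4 kcal/mol in electronic energy between the minima at the two ends of the path at ωB97M-V/def2-TZVP//B3LYP-D3(BJ)/def2-SVP in the gas phase. It also has a reaction energy of -51.4 kcal/mol in electronic energy between the minima at the two ends of the path at B3LYP-D3(BJ)/def2-SVP in the gas phase. The two sides have a reaction energy of -60.5 kcal/mol in electronic energy between the separate, relaxed molecules of the two sides at ωB97M-V/def2-TZVP//B3LYP-D3(BJ)/def2-SVP in the gas phase. The blind forecast of -40.0 kcal/mol for the reaction energy in electronic energy between the separate, relaxed molecules of the two sides at ωB97M-V/def2-TZVP//B3LYP-D3(BJ)/def2-SVP in the gas phase lies 20.5 kcal/mol over the calculated value.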